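We begin with the ring of five atoms in which the bonds change, and we write the step on the board as drawn: `CC[C:3]#[N+:5][N-:7]C.[CH2:2]=[O:8]>>CC[C:3]1=[N:5][N:7](C)[CH2:2][O:8]1`. The step drawn here, read from left to right, is a 1,3-dipolar cycloaddition of a nitrile imine to a carbonyl group. Partner A is `CC[C:3]#[N+:5][N-:7]C`, which bears C3, N5 and N7, and partner B is `[CH2:2]=[O:8]`, which bears C2 and O8.

Walking round the ring, we have C3, which carries the ethyl group, then N5, then N7, which carries the methyl group, then C2 and O8 of the carbonyl group. Closing the ring takes two new bonds: C3-O8 forms and N7-C2 forms. The oxygen end of the carbonyl group goes to the carbon of partner A, its carbon end goes to the methyl-bearing nitrogen, and N5 stays in the middle with no new bond of its own. C3-N5 is triple on the left and double on the right, and O8-C2 drops to a single bond. N5-N7 is drawn single on both sides.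

That leaves us with questions. How long are the two new bonds at the saddle point, and how far has each come? Where does the saddle point lie between the two ends? Which partner gives electrons to the other, and what does it cost to bend each into shape? How high is the climb, and where does the step end?

The optimised structure has C3-O8 at 2.25 Å and N7-C2 at 2.10 Å at the transition state. The closed ring has a C3-O8 distance of 1.37 Å at the product end of the path and an N7-C2 distance of 1.46 Å. For the bonding, the bond orders are of Wiberg's kind, in the IAO basis and the charges are IAO charges, at B3LYP-D3(BJ)/def2-SVP. The bond order of N7-C2 at the transition state, 0.35, is larger than that of C3-O8, 0.17. The three other ring bonds stand at a bond order of 2.22 for C3-N5 at the transition state, a bond order of 1.64 for O8-C2 and a bond order of 1.33 for N5-N7. For each new bond, C3-O8 has made 16% of its change in bond order, and N7-C2 has made 31% of its change in bond order. The two forming bonds have made 23% of their change in bond order on average, and the saddle point is early.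

What moves at the saddle point? The structure has a single imaginary frequency of 269i cm-1. C3-O8 makes up 60% of the stretching of the two forming bonds in the imaginary mode, and N7-C2 makes up 40% of the stretching of the two forming bonds in the imaginary mode.

Now the flow of electrons: which pairing of frontier orbitals is the close one? The gap from the HOMO of partner A to the LUMO of partner B at B3LYP-D3(BJ)/def2-SVP, 4.4 eV, is smaller than the gap from the HOMO of partner B to the LUMO of partner A at B3LYP-D3(BJ)/def2-SVP, 7.1 eV. In partner B we read a charge of -0.40 e on O8 at the reactant end of the path and a charge of -0.48 e on O8 at the transition state. In partner A we read a charge of -0.01 e on C3 at the reactant end of the path and a charge of 0.15 e on C3 at the transition state.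

We turn to energies, and we fix the convention: energies are given in electronic energy at B3LYP-D3(BJ)/def2-TZVP//B3LYP-D3(BJ)/def2-SVP in the gas phase, unless something else is named, and a barrier is counted from the complex of the two partners. What does the bending cost? The electronic distortion energy of partner B at B3LYP-D3(BJ)/def2-SVP in the gas phase, 4.5 kcal/mol, is smaller than that of partner A, 14.0 kcal/mol. What do the bent partners get back? Against that cost stands an electronic interaction energy of -22.3 kcal/mol between the two distorted partners at the transition state at B3LYP-D3(BJ)/def2-SVP in the gas phase.

How high is the climb? The calculation gives a barrier in electronic energy above the complex of the two partners at B3LYP-D3(BJ)/def2-TZVP//B3LYP-D3(BJ)/def2-SVP in the gas phase that comes to 4.4 kcal/mol. The path has a single stage, and the calculation ends it at a reaction energy of -47.7 kcal/mol in electronic energy between the minima at the two ends of the path at B3LYP-D3(BJ)/def2-TZVP//B3LYP-D3(BJ)/def2-SVP in the gas phase. On the same geometries the more reliable ωB97M-V/def2-TZVP puts this step's reaction energy about 12 kcal/mol lower than B3LYP-D3(BJ)/def2-TZVP does, which would make it about -60 kcal/mol.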